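Start with the two molecules as drawn. The furan `Br[c:1]1[cH:6][cH:5][cH:3]o1` carries a bromine on C1, the ring carbon next to oxygen, while C3 on the other side of the oxygen bears only hydrogen. The alkene `[CH2:9]=[C:4](Br)C(=O)OC` has a bromine and a methyl ester group on C4, and C9 is a plain methylene end. With labels the whole step is `Br[c:1]1o[cH:3][cH:5][cH:6]1.COC(=O)[C:4](Br)=[CH2:9]>>COC(=O)[C@@:4]1(Br)[C@@:1]2(Br)O[C@H:3]([CH:5]=[CH:6]2)[CH2:9]1`.

Two new bonds are needed: C1-C4 forms and C3-C9 forms. The bond C1-C4 joins the two bromine-bearing carbons. Within the furan, C1-C6 drops to a single bond and C5-C3 drops to a single bond, while C6-C5 rises to a double bond. In the alkene, C4-C9 drops to a single bond. The product `COC(=O)[C@]1(Br)C[C@H]2C=C[C@]1(Br)O2` is an oxygen-bridged bicycle that keeps both bromines and the ester group. At the saddle point the reacting atoms form a ring of six atoms, and the approach is exo.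

The saddle point and the minima on both sides were optimised at B3LYP-D3(BJ)/def2-SVP; every other level is a single point on those geometries. How high is the barrier at the geometry's own level? What does each of the other levels make of it, and of the reaction energy?

For the energies, what follows is electronic energy at B3LYP-D3(BJ)/def2-SVP in the gas phase wherever nothing else is named, with each barrier counted from the separated molecules. The climb to the saddle point comes out as a barrier of 12.4 kcal/mol in electronic energy above the separated molecules at B3LYP-D3(BJ)/def2-SVP in the gas phase. Next stands a barrier of 23.5 kcal/mol in electronic energy above the separated molecules at B3LYP/6-31G(d)//B3LYP-D3(BJ)/def2-SVP in the gas phase. With the other basis set the computed result is a barrier of 24.1 kcal/mol in electronic energy above the separated molecules at B3LYP/def2-SVP//B3LYP-D3(BJ)/def2-SVP in the gas phase. Then comes a barrier of 9.5 kcal/mol in electronic energy above the separated molecules at PBE0-D3(BJ)/def2-SVP//B3LYP-D3(BJ)/def2-SVP in the gas phase.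

Now the reaction energies, in the same order. The geometry's own level has a reaction energy of -10.6 kcal/mol in electronic energy between the separate, relaxed molecules of the two sides at B3LYP-D3(BJ)/def2-SVP in the gas phase. After it stands a reaction energy of -0.5 kcal/mol in electronic energy between the separate, relaxed molecules of the two sides at B3LYP/6-31G(d)//B3LYP-D3(BJ)/def2-SVP in the gas phase. Then there is a reaction energy of 1.2 kcal/mol in electronic energy between the separate, relaxed molecules of the two sides at B3LYP/def2-SVP//B3LYP-D3(BJ)/def2-SVP in the gas phase. The fourth entry is a reaction energy of -18.6 kcal/mol in electronic energy between the separate, relaxed molecules of the two sides at PBE0-D3(BJ)/def2-SVP//B3LYP-D3(BJ)/def2-SVP in the gas phase.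

That leaves the shifts in the barrier. Set against B3LYP-D3(BJ)/def2-SVP, B3LYP/6-31G(d)//B3LYP-D3(BJ)/def2-SVP raises the barrier, counted from the separated molecules, by 11.1 kcal/mol, both in electronic energy in the gas phase. Set against B3LYP-D3(BJ)/def2-SVP, B3LYP/def2-SVP//B3LYP-D3(BJ)/def2-SVP raises the barrier, counted from the separated molecules, by 11.7 kcal/mol, both in electronic energy in the gas phase. Set against B3LYP-D3(BJ)/def2-SVP, PBE0-D3(BJ)/def2-SVP//B3LYP-D3(BJ)/def2-SVP lowers the barrier, counted from the separated molecules, by 2.8 kcal/mol, both in electronic energy in the gas phase.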